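How close can somebody get to the barrier and the transition state of this reaction from the structures alone?

Let us take it slowly, beginning with what the forecaster could see and what it could not. The forecaster could see the structures, the bonds that change, the level and the medium, and every number of the calculation stayed hidden from it. Here is the reaction as it was drawn: `C[CH:2]=[N+:1]=[N-:5].CC(=O)OC[C:6]1=[CH:3]CCC1>>CC(=O)OC[C@@:6]12CCC[C@@H:3]1[C@@H:2](C)[N:1]=[N:5]2`. As drawn, from left to right, this step is a 1,3-dipolar cycloaddition of a diazo compound to an alkene. Partner A is `C[CH:2]=[N+:1]=[N-:5]`, which bears N1, C2 and N5, and partner B is `CC(=O)OC[C:6]1=[CH:3]CCC1`, which bears C3 and C6.

Keep your eye on the labels. C2 carries a methyl group and is bonded to N1, and N5 is the terminal nitrogen. C6 is the ring carbon that carries the side chain with the ester group, and C3 is its partner in the double bond, with one hydrogen. Two bonds form, C2-C3 and N5-C6, and they close a new five-membered ring of C2, N1, N5, C6 and C3. C3-C6 drops to a single bond, and C2-N1 drops to a single bond.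

Now follow the forecaster's thinking. The forecaster reasoned that both new bonds would form in one step, to unequal extents. It reasoned that C2 would be the nucleophilic end of the dipole. It expected C2-C3 to be well advanced at the transition state. It expected N5-C6 to lag because that bond would have to reach a carbon becoming quaternary. The forecaster guessed a length for each of the two bonds from this.

For the height of the barrier, the forecaster argued that an unactivated trisubstituted alkene in a ring would face a higher barrier than a simple terminal alkene. It thought that the methyl group on C2 and the side chain on C6 would add to the cost. It judged the ester group too remote to help the approach of the dipole.

The last question was the look of the transition state. The forecaster pictured the forming bonds as still long at that point. It expected the alkene carbons to have begun to pyramidalize, and it expected the diazo unit to have bent. It concluded that the transition state would be central.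

That is all the reasoning, and we can turn to the calculation, one item at a time. Does anything stop along the way as an intermediate? The path runs in one stage.

How far apart are the reacting atoms at the top of the path? The new carbon-carbon bond comes out with a C2-C3 distance of 2.24 Å at the transition state; the forecast of 2.25 Å for C2-C3 is 0.01 Å longer than the calculated value and counts as a hit. On the nitrogen side, the optimised structure has an N5-C6 distance of 2.37 Å. The forecast of 2.45 Å for N5-C6 is 0.08 Å longer than the calculated value and counts as a hit. The product ring has a C2-C3 distance of 1.54 Å at the product end of the path and an N5-C6 distance of 1.50 Å.

Next we ask how far the bonding has changed, and here a definition helps: by bond order is meant the Wiberg bond order in the IAO basis, by charge the IAO charge, at B3LYP-D3(BJ)/def2-SVP. The two new bonds stand at a bond order of 0.33 for C2-C3 at the transition state and a bond order of 0.24 for N5-C6. The bonds of the partners stand at a bond order of 1.29 for C2-N1, a bond order of 1.54 for C3-C6 and a bond order of 2.27 for N1-N5. C2-C3 has covered 34% of the way to its product bond order, and N5-C6 has covered 25% of the way to its product bond order. The two forming bonds have made 30% of their change in bond order on average. The blind forecast that the transition state would be central does not hold: the transition state is early.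

What passes between the two molecules on the way up? Partner A has given up 0.09 e of charge at the transition state, and partner B has taken up 0.09 e of charge at the transition state. Which pair of frontier orbitals lies closer? The gap from the HOMO of partner B to the LUMO of partner A at B3LYP-D3(BJ)/def2-SVP, 5.4 eV, is smaller than the gap from the HOMO of partner A to the LUMO of partner B at B3LYP-D3(BJ)/def2-SVP, 5.8 eV.

Now the energies. Unless the sentence names something else, read every energy as electronic energy at ωB97X-D/def2-TZVP on geometries from B3LYP-D3(BJ)/def2-SVP in the gas phase and every barrier as measured from the complex of the two partners. What does it cost to bend the two partners into their shapes at the saddle point? The electronic distortion energy of partner A at B3LYP-D3(BJ)/def2-SVP in the gas phase, 16.7 kcal/mol, is larger than that of partner B, 6.7 kcal/mol. Against that cost stands an electronic interaction energy of -15.7 kcal/mol between the two distorted partners at the transition state at B3LYP-D3(BJ)/def2-SVP in the gas phase. The 16.7 kcal/mol of electronic energy to distort partner A, the 6.7 kcal/mol of electronic energy to distort partner B and the electronic interaction energy of -15.7 kcal/mol between them add up to the barrier of 7.7 kcal/mol in electronic energy above the separated molecules at B3LYP-D3(BJ)/def2-SVP in the gas phase.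

How far down does the product lie? The calculation arrives at a reaction energy that comes to -37.5 kcal/mol in electronic energy between the minima at the two ends of the path at ωB97X-D/def2-TZVP//B3LYP-D3(BJ)/def2-SVP in the gas phase.

One number remains, the height of the climb itself, and for this step the calculation gives a barrier that comes to 18.1 kcal/mol in electronic energy above the complex of the two partners at ωB97X-D/def2-TZVP//B3LYP-D3(BJ)/def2-SVP in the gas phase. The blind forecast of 19.0 kcal/mol for the barrier in electronic energy above the complex of the two partners at ωB97X-D/def2-TZVP//B3LYP-D3(BJ)/def2-SVP in the gas phase lies 0.9 kcal/mol over the calculated value and counts as a hit.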